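Reading this as a chemist who wants the lactone, I start with the drawing. On one side stands the ketene `O=[C:9]=[CH:3]Br`: C3 bears the bromine and a hydrogen, and it is double-bonded to C9, which in turn is double-bonded to the ketene oxygen. On the other side stands the aldehyde `[O:4]=[CH:7]c1cc(F)cc(F)c1`: C7 bears a hydrogen, is double-bonded to O4 and is attached to a benzene ring with a fluorine at each of the two meta positions. C3-C7 forms and C9-O4 forms. C3-C9 drops to a single bond, and C7-O4 drops to a single bond. The product `O=[C:9]1[O:4][C@H:7](c2cc(F)cc(F)c2)[C@@H:3]1Br` is a lactone with a four-membered ring. The bromine stays on C3 and the fluorinated ring stays on C7, so the two groups end up on neighbouring ring carbons.

The forecaster reasoned that C9 would be the electron-poor centre of the ketene. It thought the bromine on C3 would add to that pull. From the structures one would expect the lone pair on O4 to reach for C9 at the outset. The forecaster expected C3 to close onto C7 only after that contact had developed. It concluded that both bonds should form in one concerted event with a single saddle and no stable intermediate. The forecaster argued that the climb should be demanding because the oxygen would be a weak nucleophile and the small ring would cost energy. The forecaster inferred that the transition state should be central because the leading bond would be largely made while the second was still long.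

Now for the path itself. Three things are worth asking of it: how high the top is, where the top lies, and how the two new bonds share the work. Throughout, energies are given in electronic energy at B3LYP-D3(BJ)/def2-SVP in the gas phase, unless something else is named, and a barrier is counted from the complex of the two partners. Also, the bond orders are of Wiberg's kind, in the IAO basis.

Look at the two new contacts, C3-C7 and C9-O4, where the energy peaks. 24% into the stretch of the path in which the bonds change, the electronic energy at B3LYP-D3(BJ)/def2-SVP in the gas phase stands at 21.2 kcal/mol above the complex of the two partners; C3-C7 is 2.43 Å long (bond order 0.23), C9-O4 is 1.72 Å long (0.49).

Next comes the height of that climb. The calculation gives a barrier in electronic energy above the complex of the two partners at B3LYP-D3(BJ)/def2-SVP in the gas phase that comes to 21.2 kcal/mol. Beside it stands a barrier in electronic energy above the complex of the two partners at ωB97M-V/def2-TZVP//B3LYP-D3(BJ)/def2-SVP in the gas phase that comes to 25.4 kcal/mol. On the height, the blind forecast of 30.0 kcal/mol for the barrier in electronic energy above the complex of the two partners at B3LYP-D3(BJ)/def2-SVP in the gas phase lies 8.8 kcal/mol over the calculated value.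

Where along the path does the top lie? The transition state comes at 24% of the stretch of the path in which the bonds change. The blind forecast that the transition state would be central does not hold: judged by how far the bond changes have come, the transition state is early.

Do the two new bonds change together, or one after the other? C9-O4 is further along than C3-C7 at the transition state. C9-O4 is half changed at 25% of the stretch of the path in which the bonds change. C3-C7 is half changed at 40% of that stretch. Concerning the sequence, the blind forecast that C9-O4 would change before C3-C7 along the path has the numbers leaning in its favour: they put C9-O4 ahead, though not by enough on every measure for a firm call.

Further along, toward the lactone, the same two bonds are worth a second look. 76% into the stretch of the path in which the bonds change, the electronic energy at B3LYP-D3(BJ)/def2-SVP in the gas phase stands at 1.4 kcal/mol above the complex of the two partners; C3-C7 is 1.69 Å long (bond order 0.87), C9-O4 is 1.40 Å long (0.94).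

For the path as a whole, the blind forecast that the path would run in one stage holds: the path has a single stage.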